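What was the forecaster's first thought on seeing the drawing? The drawing itself has to stand here: `C[C:2](=[NH:7])[O:5][CH2:3]/[CH:8]=[CH:4]/C1OCCO1>>C[C:2]([NH:7][C@H:4](C1OCCO1)[CH:8]=[CH2:3])=[O:5]`. The step drawn here, read from left to right, is a [3,3]-sigmatropic rearrangement of an allylic imidate to an amide (the Overman type).

What can anyone read off it? In the reactant, C2 bears a methyl group, is double-bonded to N7 and is single-bonded to O5. O5 is joined to the methylene carbon C3, C3 is joined to C8, and C8 is double-bonded to C4, which carries a five-membered ring with two oxygens. That makes a chain of six atoms running from N7 through C2, O5, C3 and C8 to C4. In the product, N7 stands on C4, O5 is the carbonyl oxygen on C2, and C8 and C3 form a terminal alkene. By the drawing, N7-C4 forms and O5-C3 breaks. C2-O5 rises to a double bond and N7-C2 drops to a single bond. C3-C8 rises to a double bond and C8-C4 drops to a single bond.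

The forecaster thought of the driving force. The forecaster reasoned that a carbon-nitrogen single bond and a carbonyl would replace a carbon-oxygen single bond and an imine. The forecaster judged that exchange to be strongly favourable. What would such a step say about the transition state? The forecaster concluded that it would resemble the reactant and be early. How far would each bond have moved by then? The forecaster expected O5-C3 to be stretched only moderately and N7-C4 to be still long. How high would the barrier stand? The forecaster expected the nitrogen lone pair and the developing carbonyl at C2 to ease the climb compared with an all-carbon rearrangement of the same type. The forecaster expected a price as well, paid for the partial loss of the alkene and of the carbon-oxygen bond. The forecaster concluded with a figure for the barrier and a figure for each of the two distances.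

Each of those claims needs its own test, and the geometry can be tested ahead of the energies. What kind of point is the calculated transition state? It carries a single imaginary frequency of 453i cm-1. The path has a single stage. N7-C4 makes up 43% of the stretching of the two forming and breaking bonds in the imaginary mode, and O5-C3 makes up 57% of the stretching of the two forming and breaking bonds in the imaginary mode.

How long is the breaking bond? The optimised structures have O5-C3 measuring 1.44 Å at the reactant end of the path and O5-C3 measuring 1.94 Å at the transition state. The forecast of 1.92 Å for O5-C3 is 0.02 Å shorter than the calculated value and counts as a hit.

What about the forming bond? The computed structures have N7-C4 measuring 1.45 Å at the product end of the path and N7-C4 measuring 2.16 Å at the transition state. The forecast of 2.25 Å for N7-C4 is 0.09 Å longer than the calculated value and counts as a hit.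

A distance alone leaves the state of a bond open, so a second measure is needed. By bond order is meant the Wiberg bond order in the IAO basis, by charge the IAO charge, at B3LYP-D3(BJ)/def2-SVP. The saddle point has N7-C4 with a bond order of 0.33 at the transition state and O5-C3 with a bond order of 0.41. Along the chain there also stand C2-O5 with a bond order of 1.36 and C3-C8 with a bond order of 1.41. The same point has N7-C2 with a bond order of 1.52 and C8-C4 with a bond order of 1.47.

What do the atoms carry? The oxygen at the breaking bond has -0.34 e on O5 at the reactant end of the path and -0.45 e on O5 at the transition state. The nitrogen has -0.52 e on N7 at the reactant end of the path and -0.47 e on N7 at the transition state. Its partner in the forming bond has -0.16 e on C4 at the reactant end of the path and -0.04 e on C4 at the transition state.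

How far has the whole change come at the saddle point? N7-C4 stands at 34% of its change in bond order, and O5-C3 stands at 55% of its change in bond order. The two forming and breaking bonds have made 44% of their change in bond order on average. The calculation also reports a synchronicity of 0.76 at the transition state. The blind forecast that the transition state would be early does not hold: the saddle point is central.

The energies are still open, and they need a convention of their own. Unless the sentence names something else, read every energy as electronic energy at ωB97M-V/def2-TZVP on geometries from B3LYP-D3(BJ)/def2-SVP in the gas phase and every barrier as measured from the minimum at the reactant end of the path. The path computed for this step runs through the chair saddle point. What does the whole step release or cost? In the calculation there is a -18.0 kcal/mol reaction energy at ωB97M-V/def2-TZVP//B3LYP-D3(BJ)/def2-SVP in the gas phase, in electronic energy, between the minima at the two ends of the path.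

One question remains: how high is the climb? The computed answer is a 39.3 kcal/mol barrier at ωB97M-V/def2-TZVP//B3LYP-D3(BJ)/def2-SVP in the gas phase, in electronic energy, above the minimum at the reactant end of the path. The blind forecast of 28.0 kcal/mol for the barrier in electronic energy above the minimum at the reactant end of the path at ωB97M-V/def2-TZVP//B3LYP-D3(BJ)/def2-SVP in the gas phase lies 11.3 kcal/mol under the calculated value.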